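The bonds to be made and broken are named by the atom labels of this scheme: `O=c1o[cH:8][cH:2][cH:1][cH:9]1.O=C1C[C:4](=[CH2:3])C(=O)O1>>O=C1C[C@@:4]2(C(=O)O1)[C@H:8]1OC(=O)[C@H:9]([CH:1]=[CH:2]1)[CH2:3]2`. As drawn, from left to right, this step is a Diels-Alder reaction of a 2-pyrone with an alkene.

The pyrone is a six-membered ring of five carbons and one oxygen. Its ring oxygen is bonded to C8 and to a carbonyl carbon, and that carbonyl carbon is bonded to C9. Between C8 and C9 stand C2 and C1, and each of these four carbons bears one hydrogen. Written with localised bonds, C2-C8 and C9-C1 are the double bonds of this run of four carbons, and C1-C2 is the single bond between them.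

The partner is a five-membered cyclic anhydride. Its alkene is C3-C4, which stands outside the ring. C3 is a methylene end with two hydrogens. C4 is a ring carbon with no hydrogen, bonded to a carbonyl carbon and to the ring methylene group.

Two bonds form, C9-C3 and C8-C4, and no bond breaks. C3-C4 drops to a single bond, C2-C8 and C9-C1 each drop to a single bond, and C1-C2 rises to a double bond. C8, the carbon on the ring oxygen, bonds to C4, the substituted alkene carbon. C9, the carbon on the carbonyl carbon, bonds to the methylene end C3.

New in the product is a six-membered carbon ring of C8, C4, C3, C9, C1 and C2, with its double bond at C1-C2. The oxygen and carbonyl carbon of the pyrone now form a bridge between C8 and C9, so the product is bicyclic. C4 is a spiro centre shared by the new ring and the anhydride ring, and C3 is a ring methylene group. C4, C8 and C9 are drawn as defined stereocentres.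

Both barriers are electronic energies in the gas phase, counted from the separated molecules, on geometries from B3LYP-D3(BJ)/def2-SVP. This step's barrier is 11.4 kcal/mol at B3LYP-D3(BJ)/def2-SVP and 16.0 kcal/mol at B3LYP-D3(BJ)/def2-TZVP: it moves by +4.6 kcal/mol. That move has a median of +4.8 kcal/mol in its class (36 steps computed alike) and runs from +3.5 kcal/mol to +6.1 kcal/mol in eight of ten: this step lies inside that span. The barrier at B3LYP-D3(BJ)/def2-SVP with the class's median added came within 1.3 kcal/mol of the barrier at B3LYP-D3(BJ)/def2-TZVP in eight of ten or more of these steps: allow for as much on a next step of the class. For this step too the sum came within the allowance: 16.2 kcal/mol, 0.2 kcal/mol from its barrier at B3LYP-D3(BJ)/def2-TZVP; taken as it is, the barrier at B3LYP-D3(BJ)/def2-SVP misses that at B3LYP-D3(BJ)/def2-TZVP by 4.6 kcal/mol; this step is one of the 36 steps counted.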